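The question: in the step `Cc1ccc(/[CH:2]=[CH:1]/[CH2:4][O:3][CH:6]=[CH2:8])cc1>>Cc1ccc([C@@H:2]([CH2:8][CH:6]=[O:3])[CH:1]=[CH2:4])cc1`, how far along its path does the saddle point lie, how does that go with the reaction energy, and does this step go with its class?

The bond to be made is C8-C2, between the methylene end of the vinyl group and the alkene carbon that bears the benzene ring. The bond to be broken is O3-C4, between the ether oxygen and the methylene carbon of the allyl part.

The step drawn here, read from left to right, is a Claisen-type [3,3]-sigmatropic rearrangement of an allyl vinyl or allyl aryl ether, sulfide or amine.

The reactant `[CH2:8]=[CH:6][O:3][CH2:4]/[CH:1]=[CH:2]/c1ccc(C)cc1` is an ether, with O3 joined to C4 on one side and to C6 on the other. On the C4 side the chain runs from the methylene carbon C4 to C1 and then to C2, and C1 and C2 are joined by a double bond drawn trans. On the C6 side stands the vinyl group, with C6 doubly bonded to the terminal methylene carbon C8.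

The product `[CH2:4]=[CH:1][C@H:2]([CH2:8][CH:6]=[O:3])c1ccc(C)cc1` is an aldehyde. C2 now carries four different groups: a hydrogen, the benzene ring, the vinyl group made of C1 and C4, and C8, a methylene carbon that links C2 to the aldehyde carbon C6. O3 ends as the aldehyde oxygen, and C4 ends as the methylene end of the vinyl group on C2.

One bond forms, C8-C2, and one breaks, O3-C4. The other four change order: C6-O3 rises to a double bond, C4-C1 rises to a double bond, C8-C6 drops to a single bond, and C1-C2 drops to a single bond.

At the reacting atoms, the one substituent other than hydrogen stands on C2: a benzene ring with a methyl group para to the point of attachment. C1 and C6 each carry one hydrogen, C4 and C8 each carry two, and O3 carries none.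

At the saddle point the reacting atoms C2, C1, C4, O3, C6 and C8 form a ring of six atoms, with the shape of a boat.

Energies are electronic, at B3LYP-D3(BJ)/def2-SVP in the gas phase, counted from the minimum at the reactant end of the path; how far a bond has come means the share made of its change in Wiberg bond order between the path's two ends. This step's barrier is 30.2 kcal/mol and its reaction energy -11.1 kcal/mol. The saddle point in numbers: C8-C2 2.48 Å (bond order 0.26) and O3-C4 2.07 Å (bond order 0.32). At the saddle point the two forming and breaking bonds have come 47% of their way on the mean; its class, 2,117 steps computed alike, has a median of 44%, with eight of ten from 37% to 54%: this step lies inside that span. Of these steps the half with a reaction energy of -16.3 kcal/mol or under has its saddle points at a median of 41%, the other half at 46%: in this class the bonds have come less far at the saddle points of the more downhill steps; this step is of the less downhill half. Three classes computed alike, in the order of their median reaction energies, each with that median and with the median of how far the bonds have come at its saddle points: a 1,3-dipolar cycloaddition of a sulfine (a thiocarbonyl oxide) to an alkyne, 405 steps: -57.5 kcal/mol, 30%; this step's class, 2,117 steps: -16.3 kcal/mol, 44%; a Cope rearrangement, 509 steps: -2.0 kcal/mol, 49%. In this step's class the bonds have come within 10 points of the class's median in eight of ten or more of the steps: so much to allow for on a next step of the class; less far the more downhill that next step is. At the more reliable ωB97M-V/def2-TZVP the median reaction energy for the 1,3-dipolar cycloaddition of a sulfine to an alkyne would be about -50 kcal/mol in place of -57.5 kcal/mol.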